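`CC/[CH:4]=[CH:3]/[CH:2]=[CH2:7].O=C[CH:1]=[CH2:8]>>CC[C@@H:4]1[CH:3]=[CH:2][CH2:7][C@@H:1](C=O)[CH2:8]1`

`CS(=O)(=O)/[CH:4]=[CH:3]/[CH:2]=[CH2:7].O=C[CH:1]=[CH2:8]>>CS(=O)(=O)[C@H:4]1[CH:3]=[CH:2][CH2:7][C@H:1](C=O)[CH2:8]1`

Read from left to right, both reactions drawn here are of one class: each is a Diels-Alder reaction.

The single change between the two structures is the group on C4: the ethyl member has an ethyl group there, and the methylsulfonyl member has a methylsulfonyl group, attached through its sulfur. Everything else is shared. In both members the diene is an open chain of four carbons, C7, C2, C3 and C4, with double bonds at C7-C2 and C3-C4. The partner in both is acrolein, an aldehyde whose carbon-carbon double bond runs between C1 and C8, with the formyl group on C1. Two new carbon-carbon single bonds form, C7-C1 and C4-C8, and no bond breaks. C7-C2, C3-C4 and C1-C8 each drop to a single bond, and C2-C3 rises to a double bond. The changed group sits directly on C4, an end of the diene and one of the two diene atoms that takes a new bond. Each product is a six-membered carbon ring, running C4, C3, C2, C7, C1, C8, with its one double bond at C2-C3. The changed group remains on C4 and the formyl group on C1, with C8 between those two ring atoms.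

Which barrier is the lower is said only for gaps over 1.0 kcal/mol; the zero of both barriers is the separated molecules; the level B3LYP-D3(BJ)/def2-SVP and the gas phase apply to every barrier here; each structure is optimised at B3LYP-D3(BJ)/def2-SVP, and the harmonic frequencies are computed on it at the same level; for the free energies every molecule counts as an ideal gas at 1 atm and 298.15 K; from two separated molecules a barrier in free energy also counts the free motion that is lost when the two move as one at the saddle point, which the electronic energy leaves out.

In electronic energy the calculation gives 10.9 kcal/mol for the ethyl member and 8.1 kcal/mol for the methylsulfonyl member, a gap of 2.8 kcal/mol with the methylsulfonyl member as the lower.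

In free energy the barrier is 25.7 kcal/mol for the ethyl member and 23.2 kcal/mol for the methylsulfonyl member: the methylsulfonyl member has the lower barrier, by 2.5 kcal/mol.

Between electronic energy and free energy the two barriers move by +14.8 kcal/mol (the ethyl member) and +15.1 kcal/mol (the methylsulfonyl member); the gap, the methylsulfonyl member's barrier less the ethyl member's, goes from -2.8 kcal/mol to -2.5 kcal/mol: a move of 0.3 kcal/mol.

With 3,505 pairs of 3,749 reactions of this class counted, 15.0 kcal/mol is the median size of a barrier's move and 0.3 kcal/mol that of a gap's; eight of ten gaps move by 0.7 kcal/mol or less; of the 2,051 pairs whose gap is called in electronic energy, the order in free energy is the same in 1,832, the reverse in 1 and too close to call in 218; this pair is among those counted.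

If a further pair of this class is in question, the gap in electronic energy carries over to free energy as it is, within 0.7 kcal/mol in eight cases of ten; a barrier by itself moves by 15.0 kcal/mol in the median, at least twice as far as a gap (0.3 kcal/mol); how true the harmonic treatment is lies outside these numbers.

This pair's gap moves by 0.3 kcal/mol, within the allowance of 0.7 kcal/mol; and the order stands: the lower barrier is the methylsulfonyl member's in electronic energy and in free energy.

How often such an estimate holds was counted on some computed cases of the class; for further cases it may hold less often.

On the same geometries the more reliable ωB97M-V/def2-TZVP gives an electronic barrier of 17.0 kcal/mol for the methylsulfonyl member.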